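`CC(=O)[N-:9]/[N+:7](C)=[N:6]/C(F)(F)F.Cl[C:5]#[CH:3]`

Student: How far is the barrier of this azimine and alkyne pair corrected, and what margin do I keep for a further reaction of the same class?

Tutor: Start with the ring of five reacting atoms at the saddle point: N9, N7 and N6 from one molecule, C3 and C5 from the other. The reaction as drawn is `CC(=O)[N-:9]/[N+:7](C)=[N:6]/C(F)(F)F.Cl[C:5]#[CH:3]>>CC(=O)[N:9]1[N:7](C)[N:6](C(F)(F)F)[CH:3]=[C:5]1Cl`. The step drawn here, read from left to right, is a 1,3-dipolar cycloaddition of an azimine to an alkyne.

Take the azimine, `CC(=O)[N-:9]/[N+:7](C)=[N:6]/C(F)(F)F`. Its three nitrogens form an open chain. N9 stands at one end, carries the formal negative charge and bears the acetyl group. N7 stands in the middle, carries the formal positive charge and bears a methyl group. N6 stands at the other end, bears the trifluoromethyl group and is joined to N7 by a double bond. N9 is joined to N7 by a single bond as drawn. Overall the molecule carries no net charge.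

The alkyne is `[CH:3]#[C:5]Cl`. C3 bears a hydrogen, C5 bears a chlorine, and a triple bond joins them.

Now the changes. Two bonds form, each from one end of the nitrogen chain to one carbon of the alkyne. N6-C3 forms between the nitrogen with the trifluoromethyl group and the carbon with the hydrogen. N9-C5 forms between the nitrogen with the acetyl group and the carbon with the chlorine. N6-N7 drops to a single bond. C3-C5 drops to a double bond.

The product is `CC(=O)[N:9]1[C:5](Cl)=[CH:3][N:6](C(F)(F)F)[N:7]1C`. What is new in it is the ring closed by N6-C3 and N9-C5, with no formal charge on any atom. Around that ring, N9 bears the acetyl group, N7 the methyl group, N6 the trifluoromethyl group, C3 the hydrogen and C5 the chlorine.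

B3LYP-D3(BJ)/def2-SVP, gas phase, for energies, geometries and harmonic frequencies alike; in this class two molecules meet at the saddle point, and both barriers count from the separated molecules. Added here is the change in zero-point energy, the energy that a molecule's vibrations keep even at absolute zero. 9.9 kcal/mol in electronic energy, 10.9 kcal/mol with zero-point energy: a correction of +1.0 kcal/mol. In the 338 reactions counted for this class the median correction is +1.0 kcal/mol, four in five from +0.7 kcal/mol to +1.3 kcal/mol. For a further reaction of the class: its electronic barrier plus 1.0 kcal/mol, margin 0.3 kcal/mol: enough in at least four of five counted reactions. 9.9 kcal/mol plus 1.0 kcal/mol makes 10.9 kcal/mol; computed: 10.9 kcal/mol; the gap, 0.0 kcal/mol, lies inside the margin.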